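Start with the six-membered ring of `C[c:5]1[n:6][cH:9][cH:4][n:2][n:7]1`. C5 carries the methyl group and sits between two ring nitrogens, N6 and N7. C4, across the ring from it, carries a hydrogen and has N2 and C9 as neighbours. Now the alkene `[CH2:3]=[C:8](C)CC`: C3 is a bare methylene end, while C8 carries a methyl group and an ethyl group. The product `CC[C@:8]1(C)[CH2:3][C@:5]2(C)[N:6]=[CH:9][C@H:4]1[N:2]=[N:7]2` has C3 bonded to C5 and C8 bonded to C4. Two bonds form, C5-C3 and C4-C8, and none breaks. C3-C8 drops to a single bond, while N7-N2 and N6-C9 gain double-bond character. C4 and C5 become bridgeheads, joined by three two-atom bridges: N6 and C9, N7 and N2, C3 and C8.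

Any barrier quoted to a synthetic chemist belongs to some level, and that is worth keeping in view here. The saddle point of this step and the minima on both sides were optimised at B3LYP-D3(BJ)/def2-SVP, and each other level below is a single point on those structures. How high is the barrier at that level? What do the other levels give for this one saddle point, and how far apart do the numbers lie?

The level is B3LYP-D3(BJ)/def2-SVP in the gas phase and the energies are given in electronic energy, unless something else is named; a barrier is counted from the separated molecules. For the step as optimised, the calculation arrives at a barrier in electronic energy above the separated molecules at B3LYP-D3(BJ)/def2-SVP in the gas phase that comes to 17.3 kcal/mol. The opening single point brings a barrier in electronic energy above the separated molecules at B3LYP/6-31G(d)//B3LYP-D3(BJ)/def2-SVP in the gas phase that comes to 28.1 kcal/mol. The second one brings a barrier in electronic energy above the separated molecules at ωB97X-D/def2-SVP//B3LYP-D3(BJ)/def2-SVP in the gas phase that comes to 19.6 kcal/mol. The third one brings a barrier in electronic energy above the separated molecules at ωB97M-V/def2-TZVP//B3LYP-D3(BJ)/def2-SVP in the gas phase that comes to 20.6 kcal/mol.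

What about the two ends of the step, the starting molecules and the bridged product? The level of the optimisation has a reaction energy of -12.2 kcal/mol in electronic energy between the separate, relaxed molecules of the two sides at B3LYP-D3(BJ)/def2-SVP in the gas phase. In the same sequence as before, the opening single point has a reaction energy of -2.2 kcal/mol in electronic energy between the separate, relaxed molecules of the two sides at B3LYP/6-31G(d)//B3LYP-D3(BJ)/def2-SVP in the gas phase. Next comes a reaction energy of -18.1 kcal/mol in electronic energy between the separate, relaxed molecules of the two sides at ωB97X-D/def2-SVP//B3LYP-D3(BJ)/def2-SVP in the gas phase. The third entry is a reaction energy of -16.7 kcal/mol in electronic energy between the separate, relaxed molecules of the two sides at ωB97M-V/def2-TZVP//B3LYP-D3(BJ)/def2-SVP in the gas phase.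

Back to the barrier, with each single point held against the level that gave the structures. Taking the opening single point, set against B3LYP-D3(BJ)/def2-SVP, B3LYP/6-31G(d)//B3LYP-D3(BJ)/def2-SVP raises the barrier, counted from the separated molecules, by 10.7 kcal/mol, both in electronic energy in the gas phase. Moving on to the second, set against B3LYP-D3(BJ)/def2-SVP, ωB97X-D/def2-SVP//B3LYP-D3(BJ)/def2-SVP raises the barrier, counted from the separated molecules, by 2.2 kcal/mol, both in electronic energy in the gas phase. For the third, set against B3LYP-D3(BJ)/def2-SVP, ωB97M-V/def2-TZVP//B3LYP-D3(BJ)/def2-SVP raises the barrier, counted from the separated molecules, by 3.3 kcal/mol, both in electronic energy in the gas phase.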